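In the step `O=[N+]([O-])c1ccc([C:6]#[N+:1][N-:9][CH:4]=[CH2:5])cc1>>O=[N+]([O-])c1ccc([C:6]2=[N:1][N:9]=[CH:4][CH2:5]2)cc1`, which bonds change, how far have they come at the transition state, how high is the barrier, and where does the step end?

C6-C5 has to be made, and the drawing shows no bond that has to be broken. The step drawn here, read from left to right, is a 1,5-electrocyclisation of an N-vinyl nitrile imine. The rest of the chain rearranges around the new bond. C6-N1 is drawn triple on the left and double on the right. N9-C4 is drawn single on the left and double on the right, so it gains double-bond character. C4-C5 is drawn double on the left and drops to a single bond on the right. N9-N1 is drawn single on both sides. The formal charges on N1 and N9 in the reactant are gone in the product. C6 carries a phenyl ring with a nitro group para to it, C4 holds one hydrogen, and C5 is a methylene end. The product as drawn holds a five-membered ring. Its atoms are C6, N1, N9, C4 and C5.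

What stays open? How long is the new bond at the transition state, and how far has it come? Where do the bonds of the chain stand by then? Does charge shift on the two atoms that join?

Here by bond order is meant the Wiberg bond order in the IAO basis, by charge the IAO charge, at B3LYP-D3(BJ)/def2-SVP. The optimised saddle point has a C6-C5 distance of 2.40 Å at the transition state, and the closed ring has a C6-C5 distance of 1.50 Å at the product end of the path. The same saddle point holds C6-C5 with a bond order of 0.33 at the transition state, and C6-C5 stands at 28% of its change in bond order. Along the chain from C6 to C5 the structure shows C6-N1 with a bond order of 1.98, N9-N1 with a bond order of 1.36 and N9-C4 with a bond order of 1.35. For the remaining bond the calculation has C4-C5 with a bond order of 1.56.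

Now the two atoms that join. In the reactant the calculation places 0.05 e on C6 at the reactant end of the path and -0.36 e on C5. The saddle point carries 0.05 e on C6 at the transition state and -0.36 e on C5.

Where between reactant and product does this structure lie? The saddle point is early, and along the path the bonds change in one stage.

How high is the climb? For this question, unless something else is named, an energy here is an electronic energy at ωB97M-V/def2-TZVP on geometries from B3LYP-D3(BJ)/def2-SVP in the gas phase, and a barrier is counted from the minimum at the reactant end of the path. The calculation gives a barrier of 13.8 kcal/mol in electronic energy above the minimum at the reactant end of the path at ωB97M-V/def2-TZVP//B3LYP-D3(BJ)/def2-SVP in the gas phase.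

Does a continuum medium move this barrier? Going from the gas phase to the SMD (solvation model based on density) continuum model of acetonitrile at B3LYP-D3(BJ)/def2-SVP, in electronic energy, moves the barrier, counted from the reactant at its lowest located minimum, by 0.2 kcal/mol, which counts as about the same. Going from the gas phase to the SMD (solvation model based on density) continuum model of toluene at B3LYP-D3(BJ)/def2-SVP, in electronic energy, moves the barrier, counted from the reactant at its lowest located minimum, by 0.3 kcal/mol, which counts as about the same.

Where does the step end? The closed ring comes with a reaction energy of -50.7 kcal/mol in electronic energy between the minima at the two ends of the path at ωB97M-V/def2-TZVP//B3LYP-D3(BJ)/def2-SVP in the gas phase.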